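Look at the left side of `C[C:7]([O:8][CH2:3][C:2](c1ccc(Br)cc1)=[CH2:4])=[S:5]>>C[C:7](=[O:8])[S:5][CH2:4][C:2](c1ccc(Br)cc1)=[CH2:3]`. C7 carries a methyl group, a double bond to S5 and a single bond to O8. O8 is tied to C3, a methylene, and C3 sits on C2. C2 holds the bromophenyl ring and a double bond out to the methylene end C4. On the right side the same atoms are connected another way: S5 sits on C4, O8 is double-bonded to C7, and C3 has become the methylene end of the alkene. The bromophenyl ring stays on C2 throughout.

S5-C4 forms and O8-C3 breaks. C7-O8 rises to a double bond and S5-C7 drops to a single bond. C3-C2 rises to a double bond and C2-C4 drops to a single bond. The reacting atoms form a ring of six atoms.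

As drawn, from left to right, this step is a concerted [3,3] rearrangement of an O-allylic thiono compound to the S-allylic thiolo compound.

How high is the pass between these two structures? How much does that height depend on the kind of energy one quotes? And where does the step end, relative to its start? Anyone planning around a quoted barrier needs to know which barrier it is.

Before any figure, the ground rules: what follows is electronic energy at ωB97M-V/def2-TZVP on geometries from B3LYP-D3(BJ)/def2-SVP in the gas phase wherever nothing else is named, with each barrier counted from the reactant at its lowest located minimum. On that footing the saddle point stands at a 31.4 kcal/mol barrier in electronic energy above the reactant at its lowest located minimum at ωB97M-V/def2-TZVP//B3LYP-D3(BJ)/def2-SVP in the gas phase.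

Now vibrations enter the count. Next comes a 30.0 kcal/mol barrier in electronic energy with zero-point energy above the reactant at its lowest located minimum at ωB97M-V/def2-TZVP//B3LYP-D3(BJ)/def2-SVP in the gas phase. Going from electronic energy to electronic energy with zero-point energy at B3LYP-D3(BJ)/def2-SVP in the gas phase lowers the barrier, counted from the reactant at its lowest located minimum, by 1.4 kcal/mol.

The enthalpy of activation is the heat content of the saddle point minus that of the starting material, with vibrational and thermal energy counted in. For this rearrangement the calculation arrives at a 29.7 kcal/mol barrier in enthalpy above the reactant at its lowest located minimum at ωB97M-V/def2-TZVP//B3LYP-D3(BJ)/def2-SVP in the gas phase. Going from electronic energy to enthalpy at B3LYP-D3(BJ)/def2-SVP in the gas phase lowers the barrier, counted from the reactant at its lowest located minimum, by 1.7 kcal/mol.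

The step then costs a 31.4 kcal/mol barrier in free energy (harmonic, 1 atm) above the reactant at its lowest located minimum at ωB97M-V/def2-TZVP//B3LYP-D3(BJ)/def2-SVP in the gas phase. Going from electronic energy to free energy (harmonic, 1 atm) at B3LYP-D3(BJ)/def2-SVP in the gas phase moves the barrier, counted from the reactant at its lowest located minimum, by 0.0 kcal/mol, which counts as about the same.

The soft vibrations can be handled another way, and that choice brings a 30.7 kcal/mol barrier in free energy (low modes after Grimme, 1 atm) above the reactant at its lowest located minimum at ωB97M-V/def2-TZVP//B3LYP-D3(BJ)/def2-SVP in the gas phase.

The standard state is the remaining choice. Quoted for a concentration, the step shows a 31.4 kcal/mol barrier in free energy (harmonic, 1 M) above the reactant at its lowest located minimum at ωB97M-V/def2-TZVP//B3LYP-D3(BJ)/def2-SVP in the gas phase. The same switch, applied to the treated low modes, brings a 30.7 kcal/mol barrier in free energy (low modes after Grimme, 1 M) above the reactant at its lowest located minimum at ωB97M-V/def2-TZVP//B3LYP-D3(BJ)/def2-SVP in the gas phase.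

That leaves the far end of the path, the thiolo compound on the right of the drawing.

The calculation reports a reaction energy in electronic energy between the minima at the two ends of the path at B3LYP-D3(BJ)/def2-SVP in the gas phase that comes to -11.8 kcal/mol.

It also reports a reaction energy in electronic energy between the minima at the two ends of the path at ωB97M-V/def2-TZVP//B3LYP-D3(BJ)/def2-SVP in the gas phase that comes to -12.9 kcal/mol.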